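Student: how do I work out what this step costs, and what its transition state looks like?

Here is the problem. Take the reaction `CN(N)[C:9](O)=[O:6].C[CH2:1][CH2:2][OH:5]>>[O:5]=[CH2:2].CN(N)[C:9](O)([OH:6])[CH2:1]C`. How high is the barrier, and is the transition state early or late? Give the answer in the following convention. The RGD1 data set gives the saddle point and the energies: electronic energies at B3LYP-D3/TZVP in the gas phase, each side as the set optimised it, each molecule on its own. Ours, on the set's geometries, are the bond orders (Wiberg, IAO basis) and the IAO charges, at B3LYP-D3(BJ)/def2-SVP. The set assigned the saddle point to this reaction with a trained classifier, and it reports no path followed from it at a DFT level.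

Read the structures before anything else. The alcohol `C[CH2:1][CH2:2][OH:5]` carries the chain C1, C2, O5, with H5 on O5. Its partner `CN(N)[C:9](=[O:6])O` has a carbonyl carbon C9 double-bonded to O6. In the products, C2 and O5 stand alone as `[CH2:2]=[O:5]`, while C1 with its methyl group sits on C9, and O6 bears the former H5. So C1-C9 forms and H5-O6 forms, while C2-C1 breaks and O5-H5 breaks. C2-O5 rises to a double bond, and C9-O6 drops to a single bond. The reacting atoms C1, C2, O5, H5, O6 and C9 close a ring of six atoms at the transition state.

How far has each bond come at the saddle point? For the hydrogen, O5-H5 stands at 83% of its change in bond order at the transition state, and H5-O6 stands at 81% of its change in bond order. For the carbon skeleton, C2-C1 stands at 68% of its change in bond order, and C1-C9 stands at 38% of its change in bond order. Which of the two new bonds has come further? Here at the transition state, C1-C9 is less advanced than H5-O6. Where does that place the saddle point as a whole? The computed shares say that on average the four forming and breaking bonds stand at 67% of their change in bond order at the transition state, and the saddle point is late.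

How high is the climb? The calculation finds a barrier above the separate reactants that comes to 81.4 kcal/mol. What do the products cost? The step has a 30.5 kcal/mol reaction energy. For the way back there is a 50.9 kcal/mol reverse barrier above the separate products.

In short: a barrier of 81.4 kcal/mol above the separate reactants at B3LYP-D3/TZVP; a late transition state.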